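`C[C:7]1=[CH:2][CH:9]=[CH:4]C1.FC(F)(F)[CH:5]=[O:6]>>C[C@@:7]12C[C@@H:4]([CH:9]=[CH:2]1)[C@H:5](C(F)(F)F)[O:6]2`

`Cl[C:7]1=[CH:2][CH:9]=[CH:4]C1.FC(F)(F)[CH:5]=[O:6]>>FC(F)(F)[C@H:5]1[C@H:4]2C[C@:7](Cl)([CH:2]=[CH:9]2)[O:6]1`

One class holds both reactions shown: taken from left to right as drawn, either one is a hetero-Diels-Alder reaction of a diene with a heterodienophile.

The single change between the two structures is the group on C7: a methyl group in the methyl member, a chloro group in the chloro member. On the left-hand side of each reaction stand two molecules. One is a five-membered carbon ring with a diene, its double bonds being C7-C2 and C9-C4, and a methylene carbon linking C4 to C7. The other is an aldehyde with a double bond C5-O6 and a trifluoromethyl group on C5. On the right-hand side stands one bridged molecule: a six-membered ring of C7, C2, C9, C4, C5 and O6, spanned by that methylene carbon. Two bonds are new there: C4-C5 forms and C7-O6 forms. No pair of atoms loses its bond outright. C4-C9 drops to a single bond, C2-C7 drops to a single bond, C5-O6 drops to a single bond, and C9-C2 rises to a double bond. The changed group sits directly on an atom whose bonds change, on both sides: on the left-hand side C7 is one end of the diene, and on the right-hand side C7 also carries O6.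

Reactants and products keep the structures optimised at B3LYP-D3(BJ)/def2-SVP, where their harmonic frequencies are computed as well; one definition serves both members: right-hand side less left-hand side, taken between the separate, relaxed molecules of the two sides; only the kind of energy changes; level and medium stay B3LYP-D3(BJ)/def2-SVP and the gas phase; lower means further towards the negative; at 1.0 kcal/mol or less apart, two reaction energies are too close to call; a molecule's zero-point-corrected energy takes in, beside the electronic energy, the energy that its harmonic vibrations keep at absolute zero.

The methyl member's reaction energy in electronic energy amounts to -20.9 kcal/mol, the chloro member's to -18.2 kcal/mol; the methyl member's reaction energy is the lower of the two, by 2.7 kcal/mol.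

In the zero-point-corrected energy, -16.0 kcal/mol is computed as the reaction energy of the methyl member, -13.6 kcal/mol as that of the chloro member: the methyl member is lower in reaction energy by 2.4 kcal/mol.

On paper, the chloro member's reaction forwards and the methyl member's backwards add up to an exchange, whose energy is the chloro member's reaction energy less the methyl member's.

From electronic energy to the zero-point-corrected energy, +4.9 kcal/mol is the shift of the methyl member's reaction energy and +4.6 kcal/mol that of the chloro member's; the difference was +2.7 kcal/mol and becomes +2.4 kcal/mol: a change of 0.3 kcal/mol.

In this class, where 479 pairs of 470 reactions are counted, this change of the kind of energy shifts a reaction energy by 5.2 kcal/mol and the difference within a pair by 0.2 kcal/mol, median sizes; in eight pairs out of ten the difference changes by at most 0.4 kcal/mol; 337 pairs can be ranked in electronic energy, and in the zero-point-corrected energy the ranking is unchanged in 329, reversed in none and lost, as too close, in 8; this pair was itself counted.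

In the case of one more pair from this class, take the difference as it stands in electronic energy and use that value in the zero-point-corrected energy: eight pairs out of ten stay within 0.4 kcal/mol; in 329 of the 337 ranked pairs the lower member stays the same; the 0.2 kcal/mol of a difference compares with 5.2 kcal/mol for a reaction energy on its own: at least double; the 0.4 kcal/mol reflects how the differences scatter, not how accurate the harmonic treatment is.

The rule, applied to this pair, misses by 0.3 kcal/mol, within the 0.4 kcal/mol allowed; the methyl member stays the lower member, in electronic energy and in the zero-point-corrected energy.

How often such an estimate holds was counted on some computed cases of the class; for further cases it may hold less often.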